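A: The forecaster could see the two drawn structures, the list of bonds that change, the level and the medium. No number of the calculation was open to it. The reactant is `C[C:8](=[C:7](O)O)[C@@H:4](C)[NH2:1]` and the product is `C/[C:8]([C:7](O)(O)[NH2:1])=[CH:4]/C`.

B: What do the drawings alone say?

A: In the reactant the amino nitrogen N1 is bonded to C4, a carbon that also bears a methyl group and a hydrogen. C4 is bonded to C8, and C8 is double-bonded to C7, the carbon with the two hydroxyl groups. In the product N1 stands on C7 beside both hydroxyl groups. C7-N1 forms and C4-N1 breaks. C7-C8 drops to a single bond, and C4-C8 rises to a double bond. N1, C4, C8 and C7 make up a ring of four atoms at the transition state.

B: How did the forecaster reason from that to a barrier?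

A: The forecaster reasoned that N1 would have to bridge both carbon termini at once in a small ring. It expected that ring to be the main cost of the step. The forecaster thought that the lone pair on nitrogen would soften the cost somewhat. It reasoned that the two hydroxyl groups would make C7 willing to take up a new bond.

B: And the geometry?

A: The forecaster argued that the breaking and the forming bond would be alike in kind, so the two should be roughly balanced. It expected the breaking bond to be stretched and the forming bond to be the slightly longer of the two. The forecaster judged that neither side would be much preferred in energy, so the transition state should be central.

B: Then the saddle point itself. What are the two distances?

A: On the two lengths: C7-N1 at the transition state, 1.60 Å, is shorter than C4-N1, 1.78 Å. The forecaster's guess that the forming bond would be the longer of the two did not hold.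

B: I would like bond orders as well. In which scheme?

A: For that, the charges are IAO charges and the bond orders are of Wiberg's kind, in the IAO basis, at B3LYP-D3(BJ)/def2-SVP on the data set's geometries. The nitrogen is tied to both carbons, with a bond order of 0.79 for C7-N1 at the transition state and a bond order of 0.64 for C4-N1. In shares of the change, C7-N1 has made 78% of its change in bond order, and C4-N1 has made 38% of its change in bond order. For the pair, on average the two forming and breaking bonds stand at 58% of their change in bond order.

B: And the carbon backbone?

A: The calculation gives a bond order of 1.06 for C7-C8 and a bond order of 1.20 for C4-C8.

B: Now the energies. By which convention?

A: Here what follows is electronic energy at B3LYP-D3/TZVP in the gas phase wherever nothing else is named, with each barrier counted from the reactant as the data set optimised it on its own. The saddle point and the energies, at B3LYP-D3/TZVP, come from the RGD1 data set, which assigned the saddle point to this reaction with a trained classifier and reports no path followed from it at a DFT level; ours, on the data set's geometries, are the bond orders and charges, at B3LYP-D3(BJ)/def2-SVP. The calculation gives a barrier of 70.2 kcal/mol in electronic energy at B3LYP-D3/TZVP in the gas phase (above the reactant as the data set optimised it on its own).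

B: And the two sides against each other?

A: The calculation gives a reaction energy of -3.7 kcal/mol in electronic energy at B3LYP-D3/TZVP in the gas phase (between the molecules of the two sides, each as the data set optimised it on its own). For the back reaction it gives a reverse barrier of 73.9 kcal/mol in electronic energy at B3LYP-D3/TZVP in the gas phase (above the product as the data set optimised it on its own).

B: Then item by item. The barrier?

A: On the barrier: the blind forecast of 48.0 kcal/mol for the barrier in electronic energy at B3LYP-D3/TZVP in the gas phase (above the reactant as the data set optimised it on its own) came out 22.2 kcal/mol too low.

B: The forming bond?

A: On C7-N1: the blind forecast of 2.05 Å for C7-N1 at the transition state came out 0.45 Å too long.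

B: The breaking bond?

A: On C4-N1: the forecast of 1.95 Å for C4-N1 came out 0.17 Å too long.

B: And the position of the transition state?

A: On that: the blind forecast that the transition state would be central holds: this is a central transition state.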